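Bonds to make, reading the labels in `CO/[CH:4]=[CH:2]/[CH:6]=[O:8].C[C:7](C)=[CH2:1]>>CO[C@@H:4]1[CH:2]=[CH:6][O:8][CH2:1][C:7]1(C)C`: C4-C7 and O8-C1. Those are the two new bonds, and no bond breaks outright. The rest is a reshuffling of drawn bond orders: C4-C2, C6-O8 and C7-C1 each drop to a single bond, and C2-C6 rises to a double bond. The atoms C4, C2, C6 and O8 all come from `CO/[CH:4]=[CH:2]/[CH:6]=[O:8]`; C7 and C1 come from `[CH2:1]=[C:7](C)C`. The methoxy group stays on C4, the two methyl groups stay on C7, and the ring in `CO[C@@H:4]1[CH:2]=[CH:6][O:8][CH2:1][C:7]1(C)C` has six members: C4, C2, C6, O8, C1 and C7. The step drawn here, read from left to right, is a hetero-Diels-Alder reaction of a heterodiene with an alkene.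

The calculation located the saddle point and the minima on both sides at B3LYP-D3(BJ)/def2-SVP. Every other level in these notes is a single point on those geometries. Two things stay open for me. How high does the saddle point lie above the two molecules at each level? And how far does that number differ between levels for this one step? For the energies, unless something else is named, an energy here is an electronic energy at B3LYP-D3(BJ)/def2-SVP in the gas phase and a barrier is counted from the separated molecules.

Shifts before barriers, with the geometry's level as the reference: there are four other levels to go through, and I want the size of each shift in my head before any barrier. To start, from B3LYP-D3(BJ)/def2-SVP to B3LYP/6-31G(d)//B3LYP-D3(BJ)/def2-SVP the barrier, counted from the separated molecules, rises by 9.3 kcal/mol; both barriers are in electronic energy in the gas phase. Next comes a level that differs in both functional and basis set: from B3LYP-D3(BJ)/def2-SVP to M06-2X/def2-TZVP//B3LYP-D3(BJ)/def2-SVP the barrier, counted from the separated molecules, rises by 6.0 kcal/mol; both barriers are in electronic energy in the gas phase. With that same basis set and a different functional, from B3LYP-D3(BJ)/def2-SVP to ωB97M-V/def2-TZVP//B3LYP-D3(BJ)/def2-SVP the barrier, counted from the separated molecules, rises by 6.7 kcal/mol; both barriers are in electronic energy in the gas phase. With the basis set of the geometry's level and one more functional, from B3LYP-D3(BJ)/def2-SVP to ωB97X-D/def2-SVP//B3LYP-D3(BJ)/def2-SVP the barrier, counted from the separated molecules, rises by 3.5 kcal/mol; both barriers are in electronic energy in the gas phase.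

Now the barriers themselves, in the same order, with the reference number at the head of the list. The geometry's level stands at a barrier that comes to 26.6 kcal/mol above the separated molecules, in electronic energy at B3LYP-D3(BJ)/def2-SVP in the gas phase. Next in line is a barrier that comes to 35.9 kcal/mol above the separated molecules, in electronic energy at B3LYP/6-31G(d)//B3LYP-D3(BJ)/def2-SVP in the gas phase. Then comes a barrier that comes to 32.6 kcal/mol above the separated molecules, in electronic energy at M06-2X/def2-TZVP//B3LYP-D3(BJ)/def2-SVP in the gas phase. After it stands a barrier that comes to 33.3 kcal/mol above the separated molecules, in electronic energy at ωB97M-V/def2-TZVP//B3LYP-D3(BJ)/def2-SVP in the gas phase. The list closes with a barrier that comes to 30.1 kcal/mol above the separated molecules, in electronic energy at ωB97X-D/def2-SVP//B3LYP-D3(BJ)/def2-SVP in the gas phase.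

Now the reaction energies, in that order again, for going from the two starting molecules to the ring. The geometry's level has a -21.0 kcal/mol reaction energy between the separate, relaxed molecules of the two sides, in electronic energy at B3LYP-D3(BJ)/def2-SVP in the gas phase. Next is a -11.6 kcal/mol reaction energy between the separate, relaxed molecules of the two sides, in electronic energy at B3LYP/6-31G(d)//B3LYP-D3(BJ)/def2-SVP in the gas phase. Then comes a -22.7 kcal/mol reaction energy between the separate, relaxed molecules of the two sides, in electronic energy at M06-2X/def2-TZVP//B3LYP-D3(BJ)/def2-SVP in the gas phase. After that stands a -22.4 kcal/mol reaction energy between the separate, relaxed molecules of the two sides, in electronic energy at ωB97M-V/def2-TZVP//B3LYP-D3(BJ)/def2-SVP in the gas phase. The closing number is a -26.5 kcal/mol reaction energy between the separate, relaxed molecules of the two sides, in electronic energy at ωB97X-D/def2-SVP//B3LYP-D3(BJ)/def2-SVP in the gas phase.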